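What is the barrier of the step `O=C(C1C(/C(OC=1N([C:8](=[O:1])[O:6][C:5]([CH3:2])(C)C)C1CCCC1)=C/c1c2cccnc2[nH]c1)=O)OCC>>c1cnc2[nH]cc(/C=C3\OC(N(C4CCCC4)[C:8]([OH:1])=[O:6])=C(C3=O)C(OCC)=O)c2c1.[CH2:2]=[C:5](C)C`, and what lengths do O1-H2 and O6-C5 reach at its transition state?

The forecaster could see the structures and the changing bonds, and it could see no number of the calculation.

The drawing shows a loss of isobutene from a tert-butyl carbamate.

The drawing gives the cast. The nitrogen carries three groups: a cyclopentyl ring, a carbon of a five-membered ring that holds one oxygen, and the carbonyl carbon C8. C8 bears the carbonyl oxygen O1 and the oxygen O6, and O6 is joined to the tertiary carbon C5. C5 carries three methyl groups, and H2 sits on one of them, the methyl carbon C2. The five-membered ring also bears the ester group, a ketone and an exocyclic double bond toward a bicyclic nitrogen heterocycle. On the right of the arrow O1 carries the former H2, and C5 and C2 share the double bond of isobutene. The rest of the molecule remains as a carbamic acid. Two bonds break, O6-C5 and C2-H2, and one forms, O1-H2. As drawn, C8-O1 turns into a single bond, C8-O6 turns into a double bond, and C5-C2 becomes double.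

The forecaster pictured a concerted cyclic elimination. The forecaster reasoned that in the gas phase the step should have strong ion-pair character. It reasoned that three alkyl groups should let C5 carry much of a positive charge. It expected the O1-C8-O6 unit to take up the negative charge. It expected O6-C5 to be greatly stretched, and it pictured a cation-like tert-butyl fragment. It argued that conjugation to the ring ketone and the ester group should partly withdraw the nitrogen lone pair from C8. It reasoned that this should make the departing carbamate a better leaving group. It judged that effect to matter in a charge-separated transition state, and it expected a barrier under that of a simple tert-butyl ester. It expected the strong basicity of the developing carboxylate to pull H2 in toward O1.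

Behind both geometries and energies stands a neural network potential named OrbMol v2. The potential was built to copy ωB97M-V with def2-TZVPD. A small network taught on like steps at the potential's target DFT level adjusted the electronic energies and left the geometries unchanged. Gas-phase electronic energy is meant, measured from the path's first minimum.

For the step as drawn the calculation arrives at an activation barrier of 41.1 kcal/mol. The blind guess of 37.5 kcal/mol for the barrier lay 3.6 kcal/mol too low. Next to the barrier stands an energy change of 13.2 kcal/mol from start to end of the path, the products staying together as one complex. The barrier rests on a single starting conformer.

Now the geometry. The carbon-oxygen bond that breaks shows O6-C5 measuring 1.47 Å at the reactant end of the path and then an O6-C5 distance of 2.25 Å at the transition state. The forecast of 2.40 Å for O6-C5 was 0.15 Å too long. The other bond that breaks has C2-H2 at 1.09 Å at the reactant end of the path and then a C2-H2 distance of 1.25 Å at the transition state.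

The Wiberg bond orders are those of GFN2-xTB. The two breaking bonds come out with O6-C5 with a bond order of 0.16 in the transition structure and C2-H2 with a bond order of 0.55. The remaining heavy-atom bonds on the list show C8-O1 with a bond order of 1.38, C8-O6 with a bond order of 1.50 and C5-C2 with a bond order of 1.37.

The new bond has O1-H2 with a bond order of 0.26. Its length appears as an O1-H2 distance of 0.98 Å at the path's end, against an O1-H2 distance of 1.42 Å at the saddle point. The guess of 1.30 Å for O1-H2 was 0.12 Å too short. Zero-point energy is not part of the electronic energies, and a hydrogen moves in this step.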